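`C[C:8]1=[N:3][C:4](=O)[C:9](C)=N1`

The forecaster thought first of a ring contraction, with C9 expected to shift from one ring carbon to another. What do the drawn structures themselves show? The reactant `C[C:8]1=[N:3][C:4](=O)[C:9](C)=N1` is a ring of five atoms in which C9 is bonded to the carbonyl carbon C4. The product `C[C:8]1([N:3]=[C:4]=O)N=[C:9]1C` is a ring of three atoms, and N3, C4 and the oxygen hang from C8 as an isocyanate group. Between the two pictures C8-C9 forms and C4-C9 breaks. C8-N3 drops to a single bond, and C4-N3 rises to a double bond. The reacting atoms C8, N3, C4 and C9 make up a ring of four atoms at the saddle point.

What did the forecaster make of the groups around these atoms? The forecaster reasoned that the carbonyl on C4 should let the breaking bond lengthen while the growing isocyanate takes up electron density. It reasoned that the nitrogen next to C9 would steady the shifting carbon, and that the two methyl groups would help weakly.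

What would count against the step? The forecaster held that the small ring of the product should cost energy, and that a conjugated five-membered ring would be given up. The forecaster concluded that the step should be strongly uphill, and that the barrier should therefore be high.

Where would that put the saddle point? The forecaster expected a late transition state, with the small ring expected to be closed to a good degree. The forecaster pictured the breaking bond as well stretched, and it expected the forming bond to be already short.

What geometry does the calculation give? The saddle point shows 1.86 Å for C8-C9 and 2.34 Å for C4-C9 at the transition state.

How far has each bond come? Here bond orders are Wiberg bond orders in the IAO basis and charges are IAO charges, at B3LYP-D3(BJ)/def2-SVP on the data set's geometries. The calculation finds that C8-C9 stands at 48% of its change in bond order at the transition state, and that C4-C9 stands at 81% of its change in bond order. For the pair, on average the two forming and breaking bonds stand at 64% of their change in bond order. The two bonds to N3 come out with a bond order of 1.63 for C4-N3 and a bond order of 1.12 for C8-N3.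

How high is the climb? For what comes next, energies are given in electronic energy at B3LYP-D3/TZVP in the gas phase, unless something else is named, and a barrier is counted from the reactant as the data set optimised it on its own. The energies are the RGD1 data set's own, at B3LYP-D3/TZVP; the set assigned the saddle point to this reaction with a trained classifier and reports no path followed from it at a DFT level; bond orders and charges are ours, at B3LYP-D3(BJ)/def2-SVP on the data set's geometries. The calculation gives a barrier of 67.2 kcal/mol in electronic energy at B3LYP-D3/TZVP in the gas phase (above the reactant as the data set optimised it on its own). Between the two sides it gives a reaction energy of 20.3 kcal/mol in electronic energy at B3LYP-D3/TZVP in the gas phase (between the molecules of the two sides, each as the data set optimised it on its own). For the way back it gives a reverse barrier of 46.9 kcal/mol in electronic energy at B3LYP-D3/TZVP in the gas phase (above the product as the data set optimised it on its own).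

What became of each guess? On the look of the saddle point: the blind forecast that the transition state would be late holds: the transition state is late. On the forming bond: the blind forecast of 1.95 Å for C8-C9 at the transition state came out 0.09 Å too long, which counts as a hit. On the breaking bond: the forecast of 2.05 Å for C4-C9 came out 0.29 Å too short. On the height: the blind forecast of 45.0 kcal/mol for the barrier in electronic energy at B3LYP-D3/TZVP in the gas phase (above the reactant as the data set optimised it on its own) came out 22.2 kcal/mol too low.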